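Which bonds change in the step `C[n:7]1[n:8][c:3](C2OCCO2)[o:5][c:2]1=O>>C[N-:7][N+:8]#[C:3]C1OCCO1.O=[C:2]=[O:5]`, and how high is its barrier?

A methyl group sits on N7, an exocyclic carbonyl oxygen on C2, and a dioxolane ring on C3, attached through the carbon that stands between that ring's two oxygens; N8 and O5 carry no substituent. The step drawn here, read from left to right, is a loss of carbon dioxide from a 1,3,4-oxadiazol-2(3H)-one to a nitrile imine.

The reactant `C[n:7]1[n:8][c:3](C2OCCO2)[o:5][c:2]1=O` holds a five-membered heterocycle of two nitrogens, one oxygen and two carbons, with the two nitrogens bonded to each other. Its ring runs N7, N8, C3, O5, C2 and back to N7, so C2 is bonded to both N7 and O5, and C3 is bonded to both N8 and O5. Two ring bonds break: C3-O5 breaks, and N7-C2 breaks. No bond forms between atoms that are apart in the reactant, so the heterocycle opens and parts into two molecules. O5 stays on C2, and C2-O5 rises to a double bond, which makes C2, O5 and the carbonyl oxygen the molecule `O=C=O`. The methyl group on N7 and the dioxolane ring on C3 keep their places, and N8-N7 remains the link between the two nitrogens. The other molecule is `C[N-:7][N+:8]#[C:3]C1OCCO1`: C3-N8 is drawn there as a triple bond, N8 bears a formal positive charge, N7 bears a formal negative charge, and C3 has only N8 and the dioxolane ring as neighbours.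

On geometries from B3LYP-D3(BJ)/def2-SVP throughout: electronic energies in the gas phase, with barriers from the reactant at its lowest located minimum. The barrier of this step: 54.5 kcal/mol at B3LYP-D3(BJ)/def2-SVP; 52.5 kcal/mol at B3LYP-D3(BJ)/def2-TZVP; the move, -2.0 kcal/mol. Of its class 83 steps are computed alike: for them that move has a median of -2.7 kcal/mol, and eight of ten lie between -3.3 kcal/mol and -2.5 kcal/mol: this step lies over the upper end of that span. The barrier at B3LYP-D3(BJ)/def2-SVP with the class's median added came within 0.6 kcal/mol of the barrier at B3LYP-D3(BJ)/def2-TZVP in eight of ten or more of these steps: allow for as much on a next step of the class. This step's own sum, 51.8 kcal/mol, misses its barrier at B3LYP-D3(BJ)/def2-TZVP by 0.7 kcal/mol: more than the allowance; taken as it is, the barrier at B3LYP-D3(BJ)/def2-SVP misses that at B3LYP-D3(BJ)/def2-TZVP by 2.0 kcal/mol; this step is itself among the 83 steps counted.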